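`C[N+:7](=[CH2:8])[C-:6](C#N)[C:2](C1CCCC1)=[O:9]`

I start with what is drawn. N7 carries a methyl group, the formal positive charge and a double bond to the methylene end C8. Next to N7 sits C6, which carries the formal negative charge and the cyano group. C6 is also bonded to C2, the carbonyl carbon. C2 holds the cyclopentyl group and the double bond to O9. So the methylene end and the carbonyl oxygen stand at the two ends of one chain of atoms.

Here is the step: `C[N+:7](=[CH2:8])[C-:6](C#N)[C:2](C1CCCC1)=[O:9]>>C[N:7]1[CH2:8][O:9][C:2](C2CCCC2)=[C:6]1C#N`.

The step drawn here, read from left to right, is a ring closure of an acyl azomethine ylide to a 4-oxazoline.

I read off the changes. C8-O9 forms, so a ring closes. C2-O9 drops to a single bond. C6-C2 rises to a double bond. N7-C8 drops to a single bond. The ring of the drawn product has five members, and that product carries no formal charges.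

Now the open questions. How high is the barrier? Which number does it take in each kind of energy? Where does the count begin? Where does the step end?

I fix the convention first: what follows is electronic energy at ωB97M-V/def2-TZVP on geometries from B3LYP-D3(BJ)/def2-SVP in the gas phase wherever nothing else is named, with each barrier counted from the reactant at its lowest located minimum.

For the closure, I take a barrier in electronic energy above the reactant at its lowest located minimum at ωB97M-V/def2-TZVP//B3LYP-D3(BJ)/def2-SVP in the gas phase that comes to 8.7 kcal/mol. That is my base number, and I move on from it one kind of energy at a time.

I write down a barrier in electronic energy with zero-point energy above the reactant at its lowest located minimum at ωB97M-V/def2-TZVP//B3LYP-D3(BJ)/def2-SVP in the gas phase that comes to 8.7 kcal/mol. Going from electronic energy to electronic energy with zero-point energy at B3LYP-D3(BJ)/def2-SVP in the gas phase moves the barrier, counted from the reactant at its lowest located minimum, by 0.0 kcal/mol, which counts as about the same.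

The calculation arrives next at a barrier in enthalpy above the reactant at its lowest located minimum at ωB97M-V/def2-TZVP//B3LYP-D3(BJ)/def2-SVP in the gas phase that comes to 8.2 kcal/mol. Going from electronic energy to enthalpy at B3LYP-D3(BJ)/def2-SVP in the gas phase moves the barrier, counted from the reactant at its lowest located minimum, by 0.5 kcal/mol, which counts as about the same.

I go on and record a barrier in free energy (harmonic, 1 atm) above the reactant at its lowest located minimum at ωB97M-V/def2-TZVP//B3LYP-D3(BJ)/def2-SVP in the gas phase that comes to 11.8 kcal/mol. Going from electronic energy to free energy (harmonic, 1 atm) at B3LYP-D3(BJ)/def2-SVP in the gas phase raises the barrier, counted from the reactant at its lowest located minimum, by 3.1 kcal/mol.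

Now I change the treatment of the low modes. I note a barrier in free energy (low modes after Grimme, 1 atm) above the reactant at its lowest located minimum at ωB97M-V/def2-TZVP//B3LYP-D3(BJ)/def2-SVP in the gas phase that comes to 10.2 kcal/mol. Going from electronic energy to free energy (low modes after Grimme, 1 atm) at B3LYP-D3(BJ)/def2-SVP in the gas phase raises the barrier, counted from the reactant at its lowest located minimum, by 1.5 kcal/mol.

The standard state remains. A standard state names the concentration or pressure at which each species is taken when its free energy is counted. With harmonic modes I now have a barrier in free energy (harmonic, 1 M) above the reactant at its lowest located minimum at ωB97M-V/def2-TZVP//B3LYP-D3(BJ)/def2-SVP in the gas phase that comes to 11.8 kcal/mol. With the other treatment of the low modes I have a barrier in free energy (low modes after Grimme, 1 M) above the reactant at its lowest located minimum at ωB97M-V/def2-TZVP//B3LYP-D3(BJ)/def2-SVP in the gas phase that comes to 10.2 kcal/mol.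

Where does the count begin? So far, every barrier has started from the reactant at its lowest located minimum. The minimum at the reactant end of the path is a starting point of its own. From that point, the calculation finds a barrier in electronic energy above the minimum at the reactant end of the path at ωB97M-V/def2-TZVP//B3LYP-D3(BJ)/def2-SVP in the gas phase that comes to 7.1 kcal/mol.

That leaves the end of the step. The closure has a reaction energy in electronic energy between the minima at the two ends of the path at B3LYP-D3(BJ)/def2-SVP in the gas phase that comes to -2.9 kcal/mol. The step has a reaction energy in electronic energy between the minima at the two ends of the path at ωB97M-V/def2-TZVP//B3LYP-D3(BJ)/def2-SVP in the gas phase that comes to -9.5 kcal/mol.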